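`[CH:6]#[N+:5][O-:1].O=C1C=CC(=O)[CH:7]=[C:2]1Cl`

Two bonds have to be made, C6-C7 and O1-C2, and we read them off the drawing: `[CH:6]#[N+:5][O-:1].O=C1C=CC(=O)[CH:7]=[C:2]1Cl>>O=C1C=CC(=O)[C@H:7]2[CH:6]=[N:5][O:1][C@@:2]12Cl`. As drawn, from left to right, this step is a 1,3-dipolar cycloaddition of a nitrile oxide to an alkene. Nothing in the drawing breaks outright. C6-N5 is drawn triple on the left and double on the right, and C7-C2 drops to a single bond.

Let us walk around the two molecules on the board. In `[CH:6]#[N+:5][O-:1]` the chain runs C6, N5, O1. C6 carries the one hydrogen, N5 carries the positive formal charge, and O1, the terminal atom, carries the negative one. The other molecule, `O=C1C=CC(=O)[C:2](Cl)=[CH:7]1`, is a six-membered ring with two carbonyl groups and a chlorine on C2. C2 is double-bonded to C7, and C7 holds a hydrogen. C2 is also joined to one carbonyl carbon, and C7 to the other. The remaining double bond of the ring, between the two unlabelled carbons, stands as drawn on both sides.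

On the right, C6, N5, O1, C2 and C7 close a new five-membered ring on the old six-membered one. C2 now holds the chlorine, O1, C7 and a carbonyl carbon, and C7 holds its hydrogen, C6, C2 and the other carbonyl carbon.

What is open for us is where the energy peaks on the way and how the two new bonds share the change. We fix our conventions on the board. Unless the sentence names something else, read every energy as electronic energy at B3LYP-D3(BJ)/def2-SVP in the gas phase and every barrier as measured from the complex of the two partners. Bond orders are Wiberg bond orders in the IAO basis.

Now we follow the path from the reactant end. Where does the transition state lie? The transition state lies at 28% of the stretch of the path in which the bonds change. We look at C6-C7 and O1-C2 there: the point at 28% of the stretch of the path in which the bonds change has an electronic energy at B3LYP-D3(BJ)/def2-SVP in the gas phase of 14.1 kcal/mol above the complex of the two partners, with 2.09 Å for C6-C7 (bond order 0.35), 2.43 Å for O1-C2 (0.18). The climb to this saddle point comes out as a barrier that comes to 14.1 kcal/mol above the complex of the two partners, in electronic energy at B3LYP-D3(BJ)/def2-SVP in the gas phase. Beside it we write a barrier that comes to 17.3 kcal/mol above the complex of the two partners, in electronic energy at ωB97M-V/def2-TZVP//B3LYP-D3(BJ)/def2-SVP in the gas phase.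

How far have the bond changes come at this saddle point? Judged by how far the bond changes have come at the transition state, 27% on average (under 40% early, over 60% late), the transition state is early; the per cent of the stretch says where it lies on the way, which is another measure. Which of the two new bonds has come further there? At the transition state, C6-C7 is further along than O1-C2. And do the two new bonds change together or one after the other? Along the path O1-C2 lags behind C6-C7. We mark each bond on the board: C6-C7 reaches half of its change at 36% of the stretch of the path in which the bonds change, and O1-C2 reaches half of its change at 65% of that stretch.

We go on along the path and look at C6-C7 and O1-C2 once more: the point at 98% of the stretch of the path in which the bonds change has an electronic energy at B3LYP-D3(BJ)/def2-SVP in the gas phase of 23.0 kcal/mol below the complex of the two partners, with 1.52 Å for C6-C7 (bond order 0.97), 1.54 Å for O1-C2 (0.86). At 98% of that stretch the path is not yet at its end: the energy there lies 4.5 kcal/mol above the minimum at the product end of the path. The step comes with a reaction energy of -27.5 kcal/mol between the minima at the two ends of the path, in electronic energy at B3LYP-D3(BJ)/def2-SVP in the gas phase. B3LYP-D3(BJ)/def2-SVP puts this step's reaction energy too high: on the same geometries ωB97M-V/def2-TZVP gives -36.9 kcal/mol.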